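Bonds to make and break, read off `C[C:3]#[C:1][CH2:2][N@@+:6](C)(c1ccc([N+](=O)[O-])cc1)[O-:9]>>C[C:3](=[C:1]=[CH2:2])[O:9][N:6](C)c1ccc([N+](=O)[O-])cc1`: C3-O9 forms, C2-N6 breaks. As drawn, from left to right, this step is a [2,3] shift of propargylamine N-oxides to O-allenyl hydroxylamines.

I take the atoms one at a time. O9 sits on N6 and carries the formal negative charge, and N6 carries the formal positive charge. N6 also holds a methyl group and a nitrophenyl ring, with the nitro group para to N6. C2 is a methylene group between N6 and C1. C3 is the other end of the triple bond and bears a methyl group. The nitrogen-oxygen bond is drawn on both sides, so it stays. In the product, O9 bridges C3 and N6, and N6 is neutral. C3-C1 is drawn triple on the left and double on the right. C1-C2 rises to a double bond. The carbon chain ends up as an allene, with C1 in the middle.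

Now the open questions. How long are the two bonds at the saddle point? The optimised structure has C3-O9 at 2.77 Å and C2-N6 at 1.96 Å at the transition state, with a single imaginary frequency of 88i cm-1. For scale, I look at the two ends of the path: C2-N6 measuring 1.54 Å at the reactant end of the path and C3-O9 measuring 1.40 Å at the product end of the path.

For progress I need a yardstick. By bond order is meant the Wiberg bond order in the IAO basis, by charge the IAO charge, at B3LYP-D3(BJ)/def2-SVP. How far has each bond come? At the saddle point I read C3-O9 with a bond order of 0.08 at the transition state and C2-N6 with a bond order of 0.49. C3-O9 has made 7% of its change in bond order, and C2-N6 has made 43% of its change in bond order. At the transition state, C2-N6 is further along than C3-O9. The imaginary mode is my next check. Of the stretching of the two forming and breaking bonds in the imaginary mode, C2-N6 makes up 60%.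

What about the carbon chain? The saddle point carries C1-C2 with a bond order of 1.24 at the transition state and C3-C1 with a bond order of 2.61.

Where between the two ends does this structure lie? The two forming and breaking bonds have made 25% of their change in bond order on average, and the saddle point is early. I also note a synchronicity of 0.29 at the transition state.

Does the negative charge stay put on the oxygen? The path starts with a charge of -0.69 e on O9 at the reactant end of the path, and the saddle point has a charge of -0.55 e on O9 at the transition state. Where does charge gather instead? I look at the carbon leaving nitrogen. The path starts with a charge of -0.16 e on C2 at the reactant end of the path, and the saddle point has a charge of -0.25 e on C2 at the transition state.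

Only now do I ask about energy. Unless something else is named, barriers are counted from the minimum at the reactant end of the path and given in electronic energy, in the gas phase, at ωB97M-V/def2-TZVP//B3LYP-D3(BJ)/def2-SVP. How high is the step? The calculation gives a barrier of 17.6 kcal/mol in electronic energy above the minimum at the reactant end of the path at ωB97M-V/def2-TZVP//B3LYP-D3(BJ)/def2-SVP in the gas phase. Where does it end? The allene product closes the path with a reaction energy that comes to -20.3 kcal/mol in electronic energy between the minima at the two ends of the path at ωB97M-V/def2-TZVP//B3LYP-D3(BJ)/def2-SVP in the gas phase.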